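`C=[C:7]1[O:9][C:2](=O)[C@:5]1(C)CC#N`

A methylene group sits on C7, a carbonyl oxygen on C2, and a methyl group and a cyanomethyl group on C5 of the reactant `C=[C:7]1[O:9][C:2](=O)[C@:5]1(C)CC#N`. Its ring has four atoms, in the order C7, O9, C2, C5.

What does the step make of this ring? It is drawn as `C=[C:7]1[O:9][C:2](=O)[C@:5]1(C)CC#N>>C=[C:7]=[O:9].C[C:5](CC#N)=[C:2]=O`.

The step drawn here, read from left to right, is a [2+2] cycloreversion of a 4-alkylidene beta-lactone to two ketenes.

Which ring bonds are lost? C5-C7 breaks and C2-O9 breaks. These two bonds share no atom and lie opposite each other in the ring.

What becomes of the two remaining ring bonds? C5-C2 rises to a double bond, and O9-C7 rises to a double bond.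

Which atoms go to which product? C7 and O9 end up in `C=[C:7]=[O:9]`, which has no substituent beyond its methylene end. C5 and C2 end up in `C[C:5](CC#N)=[C:2]=O`, a ketene with two substituents at C5. The configuration drawn at C5 has no counterpart in this product.

Nothing was optimised in a solvent model: the gas-phase geometries are kept, and the energy in such a model is computed on them as they are; all barriers rest on electronic energies from B3LYP-D3(BJ)/def2-SVP; barriers are heights above the reactant at its lowest located minimum.

This step's barrier stands at 48.6 kcal/mol in the gas phase and at 44.9 kcal/mol in a conductor-like polarizable continuum model of acetonitrile, and the shift is -3.7 kcal/mol.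

Taking the 55 counted steps of the class together, the shift of the barrier has -4.7 kcal/mol as its median and -7.1 kcal/mol to -2.9 kcal/mol as the span of eight in ten; this step belongs to those counted and lies within that span.

If a further step of this class is in question, take 4.7 kcal/mol off the value in the gas phase, and the result estimates that step's barrier in the conductor-like model of acetonitrile; that estimate has a margin of 2.4 kcal/mol, the farthest that the span runs from its median; what the margin covers is the shift's spread among the counted steps, not a model's error; more than half of the median shift is margin here (2.4 kcal/mol of 4.7 kcal/mol): the direction carries to a further step, the size much less so.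

Carried out on this step, the rule gives 48.6 kcal/mol less 4.7 kcal/mol, that is 43.9 kcal/mol; the barrier computed in the conductor-like model of acetonitrile is 44.9 kcal/mol, and that leaves 1.0 kcal/mol, inside the margin; had nothing been taken off, 3.7 kcal/mol would lie between the two.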